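`C1[C@@H]2[C@H]1[O:3][CH2:7][O:1]2`

Two ring oxygens, O1 and O3, are bonded to the methylene carbon C7 in the step `C1[C@@H]2[C@H]1[O:3][CH2:7][O:1]2>>C1[C@@H]2[C@H]1[O+:3]=[C-:7][O:1]2.[H][H]`. A class means here the same pattern of bonds that form, break or change their order, between the same elements; its members are steps of two public data sets, computed anew.

The reactant `[CH2:7]1[O:3][C@H]2C[C@H]2[O:1]1` is a neutral bicycle of four carbons and two oxygens, with no multiple bond and no formal charge. Its five-membered ring consists of C7, O1, O3 and two ring-fusion carbons. These two fusion carbons are bonded to each other, and each bears one hydrogen. They also belong to a cyclopropane ring, whose third member is an unlabelled methylene carbon. O1 is bonded to one fusion carbon and O3 to the other, and each oxygen has C7 as its second neighbour. C7 therefore has four neighbours: O1, O3, H7a and H7b. It carries no carbon substituent, and the two oxygens are the only groups on it besides its hydrogens. The reacting atoms are C7, its two hydrogens and the two oxygens attached to it. The three carbons of the cyclopropane ring carry no labels, and none of their bonds appears among those that change.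

One molecule gives two in this step. C7-H7a and C7-H7b break, H7a-H7b forms, and the two hydrogens leave as the hydrogen molecule `[H][H]`. The other product is `[C-:7]1=[O+:3][C@H]2C[C@H]2[O:1]1`, in which O3-C7 rises to a double bond. O3 now bears a formal positive charge, and C7 bears a formal negative charge and no hydrogen. C7-O1 is drawn as a single bond on both sides of the reaction.

Counted from the minimum at the reactant end of the path: electronic energies, gas phase, geometries from B3LYP-D3(BJ)/def2-SVP throughout. This step's barrier reads 87.6 kcal/mol at M06-2X/def2-TZVP and 84.8 kcal/mol at ωB97M-V/def2-TZVP, a move by -2.8 kcal/mol. That move has a median of -2.8 kcal/mol in its class (75 steps computed alike) and runs from -3.0 kcal/mol to -2.5 kcal/mol in eight of ten: this step lies inside that span. A next step of this class computed alike: its barrier at M06-2X/def2-TZVP plus the class's median, give or take 0.3 kcal/mol, is what to expect at ωB97M-V/def2-TZVP: it held in eight of ten or more of these steps. For this step the sum is 84.8 kcal/mol and the barrier at ωB97M-V/def2-TZVP 84.8 kcal/mol: 0.0 kcal/mol apart, within the allowance; with nothing added the two barriers lie 2.8 kcal/mol apart; this step is itself among the 75 steps counted.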